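Student: In the step `C[CH:9]([OH:5])[C:3]1(O)O[C:4]1=O>>C/[CH:9]=[C:3](\O)O[C:4](=O)[OH:5]`, how does the hydroxyl oxygen get from one carbon to the other, and what does that cost?

Tutor: Start with the four atoms that do the work: C9, C3, C4 and O5. In the reactant `C[CH:9]([OH:5])[C:3]1(O)O[C:4]1=O` they form a chain. O5 is the hydroxyl oxygen on C9, C9 is bonded to C3, and C3 is bonded to the carbonyl carbon C4. C3 and C4 are also two members of the small lactone ring, whose remaining member is an oxygen that bridges them. In the transition state the reacting atoms form a ring of four atoms, closed by a contact between O5 and C4.

Now read the product, `C/[CH:9]=[C:3](\O)O[C:4](=O)[OH:5]`. The bond C4-O5 forms, so C4 ends up as the carbon of a carbonic acid group. The bond C9-O5 breaks, the bond C3-C4 breaks, and C3-C9 rises to a double bond. The bridging oxygen keeps both of its carbons, and it is the only link left between the two parts of the molecule.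

That leaves several things open. Does O5 let go of C9 while it takes hold of C4, or does one of these events wait for the other? When does the lactone ring open at C3-C4? Where on the path does the transition state lie, and how high is it?

Two conventions before we walk along the path. For the electronic description, the charges are IAO charges and the bond orders are of Wiberg's kind, in the IAO basis. For the energies, energies are given in electronic energy at B3LYP-D3(BJ)/def2-SVP in the gas phase, unless something else is named, and a barrier is counted from the minimum at the reactant end of the path.

Look at the molecule on the way up, and watch O5 between its two carbons, with an eye on the ring bond as well: 25% into the stretch of the path in which the bonds change, the electronic energy at B3LYP-D3(BJ)/def2-SVP in the gas phase stands at 40.2 kcal/mol above the minimum at the reactant end of the path; C4-O5 is 1.84 Å long (bond order 0.29), C3-C4 is 1.45 Å long (0.88), C9-O5 is 1.67 Å long (0.81).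

The next thing to ask is where the top is. According to the calculation, the transition state lies at 53% of the stretch of the path in which the bonds change. In terms of the bonds themselves, judged by how far the bond changes have come, the transition state is central.

Beyond the top, look at the same three bonds again, and note what remains of the old hydroxyl bond and of the ring bond: 73% into the stretch of the path in which the bonds change, the electronic energy at B3LYP-D3(BJ)/def2-SVP in the gas phase stands at 44.7 kcal/mol above the minimum at the reactant end of the path; C4-O5 is 1.46 Å long (bond order 0.86), C3-C4 is 1.69 Å long (0.38), C9-O5 is 2.14 Å long (0.08).

Now the question of sequence can be taken bond by bond. For the two bonds of the migrating oxygen, along the path C4-O5 and C9-O5 change together. For the ring opening, along the path C4-O5 changes before C3-C4, and along the path C3-C4 lags behind C9-O5. As for the overall form of the profile, the path runs in one stage.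

What remains is the height. The path we have walked has a barrier in electronic energy above the minimum at the reactant end of the path at B3LYP-D3(BJ)/def2-SVP in the gas phase that comes to 57.9 kcal/mol. A single-point energy on the same geometries yields a barrier in electronic energy above the minimum at the reactant end of the path at ωB97M-V/def2-TZVP//B3LYP-D3(BJ)/def2-SVP in the gas phase that comes to 60.7 kcal/mol.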